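Start with the groups at the reacting atoms in the step as drawn, `C[B:4](C)[O:5][CH:6]=[CH2:7].Clc1ccccc1[CH:2]=[O:1]>>C[B:4](C)[O:1][C@@H:2](c1ccccc1Cl)[CH2:7][CH:6]=[O:5]`: two methyl groups sit on B4, and a phenyl ring sits on C2, with a chlorine on the ring carbon next to the one bonded to C2. As drawn, from left to right, this step is an aldol addition of a boron enolate to an aldehyde over a ring of six in which boron passes from the enolate's oxygen to the aldehyde's.

What are you looking at on the left? The molecule `[CH2:7]=[CH:6][O:5][B:4](C)C` is the boron enolate: O5 joins B4 to a vinyl group, whose double bond runs from C6 to the methylene end C7. Its partner `[O:1]=[CH:2]c1ccccc1Cl` is the aldehyde, and its carbonyl group is C2 doubly bonded to O1. And on the right? You find a single molecule, `CB(C)O[C@H](CC=O)c1ccccc1Cl`, a boron alkoxide with an aldehyde group at the end of its chain.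

Which bonds are new? C7-C2 forms, joining the methylene end of the enolate to the aldehyde carbon, and B4-O1 forms, putting boron on the former carbonyl oxygen. Which bond is gone? O5-B4 breaks. What becomes of the double bonds you started with? C7-C6 drops to a single bond, O1-C2 drops to a single bond, and C6-O5 rises to a double bond, the carbonyl of the new aldehyde group. What else can you read off? C2 bears no stereo mark on the left; on the right it is a stereocentre, and the drawing gives it one configuration.

Throughout this class two molecules become one; each reaction energy is the difference between the separate, relaxed molecules of the two sides: what the product side has, less what the reactant side has; geometries, harmonic frequencies and energies are all computed at B3LYP-D3(BJ)/def2-SVP in the gas phase; for the free energies every species is an ideal gas at 1 atm and 298.15 K; the entropy term is minus the temperature times the change of entropy, product side less reactant side, a plus sign for entropy lost. In electronic energy the reaction energy is -27.0 kcal/mol, in free energy -11.3 kcal/mol: this step's correction comes to +15.7 kcal/mol. The entropy term, taken alone, is +13.4 kcal/mol: joining two molecules into one turns translation and rotation into vibration; zero-point energy and thermal enthalpy make up the other +2.3 kcal/mol of the correction. For the 30,148 computed steps of whatever class in which two molecules become one, the largest with 28 non-hydrogen atoms, the middle one of the corrections is +18.1 kcal/mol; four in five stay between +16.0 kcal/mol and +19.8 kcal/mol; for a step whose class is not counted, that gives the rule by the count of molecules: electronic reaction energy plus 18.1 kcal/mol, margin 2.1 kcal/mol. That count is mostly of cycloadditions, though, and a whole class of any kind can lie outside its margin, often at about 15 kcal/mol. In this class by itself 70 steps are counted: a median correction of +16.3 kcal/mol, with four in five from +15.0 kcal/mol to +16.9 kcal/mol; this step lies inside that range. The class's own rule puts the reaction energy in free energy of a further step of the class at its electronic reaction energy plus 16.3 kcal/mol, margin 1.3 kcal/mol (that range's widest reach from the median: at least four in five of the counted corrections are inside that margin); such a margin covers the correction alone and says nothing of how accurate either reaction energy is. Here the rule by the count of molecules yields -8.9 kcal/mol and the calculation -11.3 kcal/mol: a gap of 2.4 kcal/mol, outside that rule's margin of 2.1 kcal/mol. With the class known, -27.0 kcal/mol plus 16.3 kcal/mol comes to -10.7 kcal/mol, which leaves 0.6 kcal/mol to the computed -11.3 kcal/mol, inside the class's margin of 1.3 kcal/mol; on this step the class's rule is the closer of the two.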